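Bonds to make and break in `CC(C)/[CH:9]=[S+:5]/[O-:6].c1coc([CH:2]=[CH2:1])c1>>CC(C)[C@@H:9]1[S:5][O:6][CH2:1][C@H:2]1c1ccco1`: none breaks outright as drawn, and C9-C2 and O6-C1 are the new ones. As drawn, from left to right, this step is a 1,3-dipolar cycloaddition of a sulfine (a thiocarbonyl oxide) to an alkene. This sulfine has two forms, and this step starts from the one with the larger group on carbon across from the oxygen; its barrier and reaction energy count from that form alone.

Sulfine first: C9 carries one hydrogen and an isopropyl group and is double-bonded to S5. S5 has the positive formal charge, and O6, singly bonded to S5, has the negative one. The alkene partner is a furan ring with a vinyl group on the carbon next to the ring oxygen: C2 is the vinyl carbon attached to the furan and has one hydrogen, and C1 is the methylene end. C9-S5 drops to a single bond, and C2-C1 drops to a single bond. The product is a five-membered ring carrying no formal charges, and S5 in it is bonded to just O6 and C9. C9 and C2 are stereocentres in that ring, each with its configuration drawn.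

Nothing was optimised in a solvent model: the gas-phase geometries are kept, and the energy in such a model is computed on them as they are; barriers are heights above the separated molecules; the level is B3LYP-D3(BJ)/def2-SVP throughout, and the kind of energy is electronic. The transition state computed for this step is the exo one; the endo one lies lower in energy. For this step the calculation gives a barrier of 9.8 kcal/mol in the gas phase and of 12.8 kcal/mol in a conductor-like polarizable continuum model of acetonitrile, a shift of +3.0 kcal/mol with the change of medium. In the class as counted, 492 steps, the shift of the barrier has +2.5 kcal/mol as its median and +1.2 kcal/mol to +3.6 kcal/mol as the span of eight in ten; this step is one of the counted; it lies within that span. Turning to a further step of this class, its barrier in the gas phase plus 2.5 kcal/mol stands for the one in the conductor-like model of acetonitrile; the margin on that is 1.3 kcal/mol (so far does the span reach from its median); no error of a continuum model is in that margin, only the spread of the shift; at 1.3 kcal/mol the margin is over half of the median's 2.5 kcal/mol: the rule says which way the barrier shifts rather than how far. Taking this step as the case, 9.8 kcal/mol plus 2.5 kcal/mol is 12.3 kcal/mol, and the calculation in the conductor-like model of acetonitrile has 12.8 kcal/mol, and that leaves 0.5 kcal/mol, inside the margin; the barrier in the gas phase, left as it is, lies 3.0 kcal/mol from the value computed in the conductor-like model of acetonitrile. Oxidised sulfur needs a larger basis than def2-SVP. This step's gas-phase barrier is better taken from ωB97M-V/def2-TZVP, which on the same geometries gives 21.2 kcal/mol.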